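A: Start with the drawn reactant, `CO[C:9]([O:4][CH2:1][C:8](C#N)=[CH2:3])=[CH2:6]`. The cyano group sits on C8, and C8 also carries the methylene end C3 and the carbon C1. The methoxy group sits on C9, which also holds O4 and the methylene end C6. O4 links C9 to C1.

B: So C3 and C6 carry no group of their own?

A: None. Each is a bare methylene end. Walk along the chain and you meet C6, C9, O4, C1, C8 and C3: six atoms, with a double bond at each end of the row.

B: What changes along that chain?

A: The whole step is `CO[C:9]([O:4][CH2:1][C:8](C#N)=[CH2:3])=[CH2:6]>>CO[C:9](=[O:4])[CH2:6][CH2:3][C:8](C#N)=[CH2:1]`. C6-C3 forms and O4-C1 breaks. C9-O4 rises to a double bond and C1-C8 rises to a double bond. C6-C9 drops to a single bond and C8-C3 drops to a single bond. The product is `[CH2:1]=[C:8](C#N)[CH2:3][CH2:6][C:9](=[O:4])OC`, with an ester group at C9 and the cyano group still on C8.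

B: Then where is the fork?

A: In the shape alone. Both paths make and break the same bonds and reach the same product. At the transition state the reacting atoms form a ring of six atoms; one path goes by the name chair, the other by the name boat.

B: What would one expect from the structures, before any energy?

A: The forecaster reasoned that the cyano group on C8 and the methoxy group on C9 would act much alike in both shapes, standing on internal positions. The forecaster argued that the ends carried no substituent, so the chair preference should stay intact. It expected the boat to suffer eclipsing of the C6-C9 and C3-C8 fragments and repulsion between its ends. The forecaster expected that the chair path would have the lower barrier, and it guessed a definite size for the gap. Barriers are counted from the reactant at its lowest located minimum; unless something else is named they are given in electronic energy, in the gas phase, at ωB97M-V/def2-TZVP//B3LYP-D3(BJ)/def2-SVP. On the order of the two paths, the blind forecast that the chair path would have the lower barrier holds: the barrier in electronic energy above the reactant at its lowest located minimum at ωB97M-V/def2-TZVP//B3LYP-D3(BJ)/def2-SVP in the gas phase on the chair path, 20.9 kcal/mol, is lower than that on the boat path, 22.9 kcal/mol.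

B: And the size of the gap?

A: The blind forecast of 5.0 kcal/mol for the gap by which the chair path would lie below the other, both barriers taken in electronic energy above the reactant at its lowest located minimum at ωB97M-V/def2-TZVP//B3LYP-D3(BJ)/def2-SVP in the gas phase, came out 3.0 kcal/mol too large.

B: What is the computed gap itself?

A: Here the barrier in electronic energy above the reactant at its lowest located minimum at ωB97M-V/def2-TZVP//B3LYP-D3(BJ)/def2-SVP in the gas phase of the boat path lies 2.0 kcal/mol above that of the chair path. The chair path is favoured over the boat path, of the paths computed.

B: And the overall step, from reactant to product?

A: The reaction energy in electronic energy between the separate, relaxed molecules of the two sides at ωB97M-V/def2-TZVP//B3LYP-D3(BJ)/def2-SVP in the gas phase on the chair path, -38.7 kcal/mol, and that on the boat path, -38.7 kcal/mol, are about the same.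

B: Now the saddle points. What do the bonds and atoms look like there?

A: For these, bond orders are Wiberg bond orders in the IAO basis and charges are IAO charges, at B3LYP-D3(BJ)/def2-SVP. The transition state is early in both paths, and the two paths are about the same in the mean share of their change in bond order that the two forming and breaking bonds have made and the charge on C3, all at the transition state.

B: Then what differs? Take the two bonds that carry the change on the chair path.

A: C6-C3 and O4-C1 are about equally far along at the chair transition state.

B: How do the two paths compare in that balance?

A: The synchronicity at the chair transition state, 0.98, is larger than that at the boat transition state, 0.86.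

B: And the charges on the reacting atoms?

A: Begin with the methylene end: the charge on C6 at the boat transition state, -0.38 e, is more negative than that at the chair transition state, -0.35 e. The chair transition state has O4 with a charge of -0.40 e at the chair transition state and C1 with a charge of -0.08 e. The boat transition state has O4 with a charge of -0.38 e at the boat transition state and C1 with a charge of -0.06 e.

B: Does the method behind the optimised structures have a word on the barriers?

A: The barrier in electronic energy above the reactant at its lowest located minimum at B3LYP-D3(BJ)/def2-SVP in the gas phase on the chair path, 17.9 kcal/mol, and that on the boat path, 18.4 kcal/mol, are about the same.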